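How high is the barrier for `CC/[CH:9]=[N+:8](/C)[O-:3].C[C:7]#[C:5]C(F)(F)F>>CC[C@@H:9]1[N:8](C)[O:3][C:7](C)=[C:5]1C(F)(F)F`, and how far does that number differ from one level of theory to another?

Look at the bonds. Two new bonds have to be made, C9-C5 and O3-C7. C9-N8 drops to a single bond, and C5-C7, drawn triple on the left, is drawn double on the right. C9 carries the ethyl group, N8 and C7 each carry a methyl group, and C5 carries the trifluoromethyl group. In the product, C9, N8, O3, C7 and C5 make up a five-membered ring.

As drawn, from left to right, this step is a 1,3-dipolar cycloaddition of a nitrone to an alkyne.

The calculation locates a saddle point for this step, with the reacting atoms in a ring of five atoms. That saddle point and the minima on both sides were optimised at B3LYP-D3(BJ)/def2-SVP. Every other level is a single point on those geometries: the energy is worked out anew with the atoms left where they are. How high is the saddle point at the level where it was found? And what do the single points give?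

The level is B3LYP-D3(BJ)/def2-SVP in the gas phase, the energies are given in electronic energy and a barrier is counted from the separated molecules, unless something else is named. For the saddle point, the calculation starts with a barrier of 3.2 kcal/mol above the separated molecules, in electronic energy at B3LYP-D3(BJ)/def2-SVP in the gas phase. A single point with a second basis set yields a barrier of 2.6 kcal/mol above the separated molecules, in electronic energy at B3LYP-D3(BJ)/6-31G(d)//B3LYP-D3(BJ)/def2-SVP in the gas phase. A different functional enters with the next single point, which brings a barrier of 7.2 kcal/mol above the separated molecules, in electronic energy at M06-2X/6-311+G(d,p)//B3LYP-D3(BJ)/def2-SVP in the gas phase. Its partner in another basis set yields a barrier of 9.8 kcal/mol above the separated molecules, in electronic energy at M06-2X/def2-TZVP//B3LYP-D3(BJ)/def2-SVP in the gas phase. A third functional completes the series with a barrier of 8.5 kcal/mol above the separated molecules, in electronic energy at ωB97X-D/6-311+G(d,p)//B3LYP-D3(BJ)/def2-SVP in the gas phase.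

Now take the two ends of the step, product against reactants. The optimised structures have a reaction energy that comes to -56.5 kcal/mol between the separate, relaxed molecules of the two sides, in electronic energy at B3LYP-D3(BJ)/def2-SVP in the gas phase. In the same order, the single points give a reaction energy that comes to -58.1 kcal/mol between the separate, relaxed molecules of the two sides, in electronic energy at B3LYP-D3(BJ)/6-31G(d)//B3LYP-D3(BJ)/def2-SVP in the gas phase. Next stands a reaction energy that comes to -56.2 kcal/mol between the separate, relaxed molecules of the two sides, in electronic energy at M06-2X/6-311+G(d,p)//B3LYP-D3(BJ)/def2-SVP in the gas phase. Its partner is a reaction energy that comes to -53.6 kcal/mol between the separate, relaxed molecules of the two sides, in electronic energy at M06-2X/def2-TZVP//B3LYP-D3(BJ)/def2-SVP in the gas phase. The series ends with a reaction energy that comes to -55.4 kcal/mol between the separate, relaxed molecules of the two sides, in electronic energy at ωB97X-D/6-311+G(d,p)//B3LYP-D3(BJ)/def2-SVP in the gas phase.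

How far does each single point stand from the barrier of the geometry's own level? Take them in the same order once more. For the second basis set, set against B3LYP-D3(BJ)/def2-SVP, B3LYP-D3(BJ)/6-31G(d)//B3LYP-D3(BJ)/def2-SVP moves the barrier, counted from the separated molecules, by 0.6 kcal/mol: the two values count as about the same; both barriers are in electronic energy in the gas phase. For the next single point, set against B3LYP-D3(BJ)/def2-SVP, M06-2X/6-311+G(d,p)//B3LYP-D3(BJ)/def2-SVP raises the barrier, counted from the separated molecules, by 4.0 kcal/mol; both barriers are in electronic energy in the gas phase. With its partner, set against B3LYP-D3(BJ)/def2-SVP, M06-2X/def2-TZVP//B3LYP-D3(BJ)/def2-SVP raises the barrier, counted from the separated molecules, by 6.6 kcal/mol; both barriers are in electronic energy in the gas phase. And for the third functional, set against B3LYP-D3(BJ)/def2-SVP, ωB97X-D/6-311+G(d,p)//B3LYP-D3(BJ)/def2-SVP raises the barrier, counted from the separated molecules, by 5.3 kcal/mol; both barriers are in electronic energy in the gas phase.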